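In `c1cc(C[C:4]#[CH:6])co1.C[S:9][OH:8]>>C[S@:9]([C:4](Cc1ccoc1)=[CH2:6])=[O:8]`, C6 is the terminal alkyne carbon and carries one hydrogen, while C4 carries a methylene group that joins it to a furan ring. The step drawn here, read from left to right, is a syn addition of a sulfenic acid to an alkyne over five centres, giving the vinyl sulfoxide. The alkyne is `[CH:6]#[C:4]Cc1ccoc1`, and its methylene carbon is bonded to a ring carbon that has no bond to the ring oxygen. The second reactant, `C[S:9][OH:8]`, is methanesulfenic acid: S9 bears a methyl group and a hydroxyl group made up of O8 and H8. H8 passes from O8 to C6: O8-H8 breaks and C6-H8 forms. C4-S9 forms at the internal alkyne carbon, and C6-C4 drops to a double bond. In the product `[CH2:6]=[C:4](Cc1ccoc1)[S@@:9](C)=[O:8]`, C6 is a terminal methylene carbon holding the former H8 and its original hydrogen, and C4 bears S9 and the methylene group on the furan ring. S9 carries the methyl group, C4 and O8, its sulfur-oxygen bond is drawn double, and the drawing gives S9 one defined configuration. As its zero a barrier has the separated molecules; every barrier here is an electronic energy at B3LYP-D3(BJ)/def2-SVP; nothing was optimised in a solvent model: the gas-phase geometries are kept, and the energy in such a model is computed on them as they are. For this step the calculation gives a barrier of 4.1 kcal/mol in the gas phase and of 7.5 kcal/mol in a conductor-like polarizable continuum model of acetonitrile; that makes a shift of +3.4 kcal/mol. In the class as counted, 338 steps, this change of medium moves the barrier by +3.0 kcal/mol in the median; +2.3 kcal/mol to +3.7 kcal/mol covers eight of ten steps; this step, itself counted, lies within that span. Should a further step of the class come up, to get the barrier in the conductor-like model of acetonitrile, add 3.0 kcal/mol to the one in the gas phase; the margin on that is 0.7 kcal/mol, the farthest that the span runs from its median; that margin is on the change of medium alone. Carried out on this step, the rule gives 4.1 kcal/mol plus 3.0 kcal/mol, that is 7.1 kcal/mol; the barrier computed in the conductor-like model of acetonitrile is 7.5 kcal/mol, a distance of 0.4 kcal/mol, inside the margin; had nothing been added, 3.4 kcal/mol would lie between the two.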